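Which bonds change in the step `[CH:1](=[CH2:3])COc1[c:2]c(ccc1C)C(N/N=C/c1sc([N+](=O)[O-])cc1)=O>>[O-][N+](c1sc(/C=N/NC(c2[c:2]3c(c(cc2)C)OC[C@H:1]3[CH2:3])=O)cc1)=O`, and how high is its barrier?

C2 is a carbon of the benzene ring that carries no hydrogen and is drawn as the radical centre. One ring neighbour of C2 bears the carbonyl group of the side chain, which runs through two nitrogens and a carbon-nitrogen double bond to the nitro-substituted thiophene ring. The other ring neighbour bears the ether oxygen. That oxygen is joined to a methylene group, and this methylene is joined to C1. C1 is the inner carbon of the alkene, and C3 is its terminal methylene. A methyl group sits on the benzene ring next to the carbon that bears the oxygen.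

As drawn, C1-C2 forms and C3-C1 becomes a single bond. In the product, C1 is a ring carbon bonded to C2, and C3 is a methylene radical centre attached to C1. This is a five-membered ring closure by an aryl radical onto an allyl group.

How close are C1 and C2 at the transition state, and how much has the alkene bond stretched there? The reactant has a C3-C1 separation of 1.33 Å at the reactant end. The computed saddle point has C1-C2 at 2.26 Å in the transition structure and C3-C1 at 1.35 Å in the transition state. The closed ring has C1-C2 of length 1.52 Å at the path's end and C3-C1 at 1.49 Å at the product end.

How high does the barrier lie, and where does the step finish in energy? Here the measure is gas-phase electronic energy, from the reactant-side minimum. A neural network potential named OrbMol v2 gave the coordinates and energies. The computation yields a 2.1 kcal/mol barrier. The step comes out with a reaction energy of -31.2 kcal/mol, between the path's two minima. The path began from one initial conformer. The potential aims to copy ωB97M-V/def2-TZVPD.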